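Groups at the reacting atoms, read off the drawing `C[CH2:9][C:2][N:8](C)C>>C/[CH:9]=[CH:2]/[N:8](C)C`: N8 carries two methyl groups and sits on C2, and C9, next to C2, carries a methyl group and two hydrogens, H9 among them. The step drawn here, read from left to right, is a 1,2-shift of hydrogen in a singlet carbene. Left side: an aminocarbene, with C2 as the carbene carbon, bonded to C9 and N8 and bearing no hydrogen. Right side: an enamine. H9 passes from C9 to C2: H9-C2 is the new bond, and H9-C9 is gone. C9-C2, a single bond on the left, rises to a double bond on the right. On the product side C9 holds the methyl group and one hydrogen, and C2 holds the former H9 and N8. The drawing puts the methyl group and the dimethylamino group trans across that double bond. The two levels differ in how the energy is computed, not in the structures: the geometries are those of B3LYP-D3(BJ)/def2-SVP; each reaction energy is taken between the reactant and the product, each at its lowest located minimum; the energies are electronic, in the gas phase. This step's reaction energy is -33.3 kcal/mol at M06-2X/def2-TZVP and -31.3 kcal/mol at ωB97M-V/def2-TZVP, a shift of +2.0 kcal/mol. For this class (117 counted steps), the same change of level shifts the reaction energy by +2.5 kcal/mol in the median, by +1.8 kcal/mol to +3.1 kcal/mol in eight of ten; among those counted, this step lies inside that span. For a further step of this class, the class's rule gives that step's reaction energy at ωB97M-V/def2-TZVP as the one at M06-2X/def2-TZVP plus 2.5 kcal/mol, with a margin of 0.7 kcal/mol, as far as that span reaches from the median; it is the shift's spread that the margin measures: how near either level comes to the true value is another matter. Worked on this step, -33.3 kcal/mol plus 2.5 kcal/mol makes -30.8 kcal/mol, where ωB97M-V/def2-TZVP gives -31.3 kcal/mol; the difference, 0.5 kcal/mol, is inside the margin.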